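`Cl[C:2]#[N+:9][O-:8].FC(F)(F)[N:1]=[CH2:7]>>FC(F)(F)[N:1]1[C:2](Cl)=[N:9][O:8][CH2:7]1`

`[CH:2]#[N+:9][O-:8].FC(F)(F)[N:1]=[CH2:7]>>FC(F)(F)[N:1]1[CH:2]=[N:9][O:8][CH2:7]1`

Each of the two reactions drawn here, read from left to right, is a 1,3-dipolar cycloaddition of a nitrile oxide to an imine.

The single change between the two structures is the group on C2: the chloro member has a chlorine atom there, the hydrogen member a hydrogen atom. C2 takes on a new bond in the reaction, which puts the changed group directly on a reacting atom. The rest of the drawing is alike in the two members. One molecule in each reaction is the nitrile oxide, a chain of C2, N9 and O8, with C2 triple-bonded to N9, a positive formal charge on N9 and a negative formal charge on O8. The other molecule is the imine: C7 is a methylene end, double-bonded to N1, and N1 carries the trifluoromethyl group. In both members two bonds form, C2-N1 and O8-C7. No bond breaks as drawn: the C2-N9 triple bond drops to a double bond, and the N1-C7 double bond drops to a single bond. The products are neutral five-membered rings that run N1, C2, N9, O8, C7 and back to N1. Each keeps the trifluoromethyl group on N1 and its chlorine or hydrogen atom on C2.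

Each structure is optimised at B3LYP-D3(BJ)/def2-SVP, and the harmonic frequencies are computed on it at the same level; for either member a barrier is the height above the separated molecules; the level and the medium stay the same throughout: B3LYP-D3(BJ)/def2-SVP, in the gas phase; no lower barrier is named where the two lie within 1.0 kcal/mol; a zero-point-corrected energy holds the electronic energy and the zero-point energy of the harmonic vibrations.

In electronic energy the barrier is 3.6 kcal/mol for the chloro member and 8.7 kcal/mol for the hydrogen member; the chloro member's is the lower by 5.1 kcal/mol.

The chloro member's barrier stands at 4.5 kcal/mol and the hydrogen member's at 10.1 kcal/mol in the zero-point-corrected energy, a gap of 5.6 kcal/mol with the chloro member as the lower.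

The change from electronic energy to the zero-point-corrected energy moves the chloro member's barrier by +0.9 kcal/mol and the hydrogen member's by +1.4 kcal/mol; the gap, the hydrogen member's barrier less the chloro member's, goes from +5.1 kcal/mol to +5.6 kcal/mol: a move of 0.5 kcal/mol.

Among 70 counted pairs that 61 reactions of the class form, a single barrier moves by a median of 1.0 kcal/mol, the gap of a pair by a median of 0.4 kcal/mol, signs left aside; eight of ten gaps stay within 0.7 kcal/mol; the order that is called in electronic energy, in 59 pairs, stands in the zero-point-corrected energy in 58, is turned round in none and is too close to call in 1; this pair is among those counted.

With a further pair of the class in view, the gap in the zero-point-corrected energy is usually found within 0.7 kcal/mol of the gap in electronic energy; a barrier by itself moves by 1.0 kcal/mol in the median, at least twice as far as a gap (0.4 kcal/mol); these numbers are on the change of the kind of energy alone, not on how true the harmonic treatment is.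

Here the gap moves by 0.5 kcal/mol, which is within the allowance of 0.7 kcal/mol; the order of the two holds, with the chloro member the lower in electronic energy as in the zero-point-corrected energy.

How often such an estimate holds was counted on some computed cases of the class; for further cases it may hold less often.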